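Read the reactant `C[O:2][C@:9](C)(O)[C:6]#[C:3]C` as drawn. C9 is a saturated carbon with four different neighbours: a methyl group, a hydroxyl group, the methoxy oxygen O2 and the alkyne carbon C6. C6 is triply bonded to C3, and C3 carries a methyl group. In the product `C[O:2][C:3](C)=[C:6]=[C:9](C)O` the methoxy group sits on C3, and C3, C6 and C9 make up an allene, with the hydroxyl and methyl groups where they were on C9.

Setting the two drawings side by side gives the bookkeeping. C9-O2 breaks. C3-O2 forms. C9-C6 rises to a double bond, and C3-C6 drops to a double bond. The four reacting atoms O2, C9, C6 and C3 make a ring of four atoms at the saddle point, so the oxygen has to bridge both ends of a three-carbon unit.

What would one expect from the structures alone? The forecaster reasoned that a four-membered bridging arrangement should be costly unless the bonding becomes strongly polarised. It argued that loosening the bond from C9 to O2 would put positive character on C9, and that the hydroxyl oxygen and the methyl group would support that charge. The forecaster thought that the methyl group on C3 would leave bond formation at that carbon without much help. The forecaster pictured an ion-pair-like saddle point, where the old carbon-oxygen bond should be stretched a good deal and the new contact should be the longer of the two. The forecaster concluded that the breaking bond would be the one further along. Because of the help from the hydroxyl group and the short distance for the migrating group, the forecaster expected a barrier below that of an unassisted shift of this kind.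

Now the geometry of the saddle point. The calculation gives lengths of 1.92 Å for C9-O2 and 1.95 Å for C3-O2 at the transition state. On the breaking bond: the forecast of 2.12 Å for C9-O2 is 0.20 Å longer than the calculated value. On the forming bond: the forecast of 2.25 Å for C3-O2 is 0.30 Å longer than the calculated value.

Distances alone do not say how much bonding is left, and for that bond orders are needed; the bond orders are of Wiberg's kind, in the IAO basis and the charges are IAO charges, at B3LYP-D3(BJ)/def2-SVP on the data set's geometries. The calculation gives a C9-O2 bond order of 0.44 at the transition state and a C3-O2 bond order of 0.39. Counted as shares of each bond's whole change, C9-O2 has made 55% of its change in bond order, and C3-O2 has made 36% of its change in bond order. On the two changing bonds: the blind forecast that C9-O2 would be further along than C3-O2 at the transition state holds: at the transition state, C9-O2 is further along than C3-O2. The carbon chain shows a C9-C6 bond order of 1.14 at the transition state and a C3-C6 bond order of 2.25. How much charge sits on the atoms of the ring? The calculation finds C9 with a charge of 0.42 e, O2 with a charge of -0.50 e and C3 with a charge of 0.15 e. As for which side the saddle point looks like, on average the two forming and breaking bonds stand at 46% of their change in bond order, and this is a central transition state.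

That leaves the energies, and a word on conventions: energies are given in electronic energy at B3LYP-D3/TZVP in the gas phase, unless something else is named, and a barrier is counted from the reactant as the data set optimised it on its own. Bond orders and charges are ours, at B3LYP-D3(BJ)/def2-SVP on the geometries of the RGD1 data set; the energies are that set's own, at B3LYP-D3/TZVP; the set assigned the saddle point to this reaction with a trained classifier, and it reports no path followed from it at a DFT level. The data set lists this step in the opposite direction: the side told here as the reactant is the one that it lists as the product, and the barrier told here is counted from the data set's own energies of the saddle point and of that side.

How high is the climb to this four-membered ring? The calculation gives a 54.6 kcal/mol barrier in electronic energy at B3LYP-D3/TZVP in the gas phase (above the reactant as the data set optimised it on its own). On the barrier: the blind forecast of 32.0 kcal/mol for the barrier in electronic energy at B3LYP-D3/TZVP in the gas phase (above the reactant as the data set optimised it on its own) lies 22.6 kcal/mol under the calculated value. Comparing the propargylic reactant with the allene product, the calculation gives a reaction energy in electronic energy at B3LYP-D3/TZVP in the gas phase (between the molecules of the two sides, each as the data set optimised it on its own) that comes to -2.4 kcal/mol. For the way back from the allene, the calculation gives a reverse barrier in electronic energy at B3LYP-D3/TZVP in the gas phase (above the product as the data set optimised it on its own) that comes to 57.0 kcal/mol.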